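`CS[C:9](=[S:3])[O:5][c:7]1ccccc1-c1cccc(Cl)c1>>CS[C:9]([S:3][c:7]1ccccc1-c1cccc(Cl)c1)=[O:5]`

`COc1cccc[c:7]1[O:5][C:9](SC)=[S:3]>>COc1cccc[c:7]1[S:3][C:9](SC)=[O:5]`

Each of the two reactions drawn here, read from left to right, is a 1,3 shift of an aryl group from oxygen to sulfur in O-aryl thiono compounds.

The reacting core is identical in the 3-chlorophenyl member and the methoxy member: a benzene ring carbon, C7, carries the oxygen O5, and O5 is bonded to C9, a carbon with a double bond to the sulfur S3 and a single bond to a methylsulfanyl group. The methylsulfanyl group stays on C9 from reactant to product. The bond C7-S3 forms and the bond C7-O5 breaks. C9-S3 drops to a single bond, and O5-C9 rises to a double bond. The atoms O5, C9 and S3 remain linked as a chain throughout.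

The one group that is changed stands on the ring carbon next to C7, an atom that gains one bond and loses another; the group itself lies outside the reacting atoms. In the 3-chlorophenyl member this ring carbon bears a second benzene ring, attached by a carbon-carbon single bond, with a chlorine atom meta to that link. In the methoxy member it bears a methoxy group, attached through its oxygen. Each product has C9 doubly bonded to O5 and singly bonded to S3 and the methylsulfanyl group, with S3 on C7, and each keeps its own group on the ring carbon next to C7.

One set of geometries, from B3LYP-D3(BJ)/def2-SVP, serves both levels; the barriers are given in electronic energy, in the gas phase; both members' barriers are counted from the reactant at its lowest located minimum; at 1.0 kcal/mol or less a gap counts as too close to call.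

At B3LYP/def2-SVP the calculation gives 40.4 kcal/mol for the 3-chlorophenyl member and 41.5 kcal/mol for the methoxy member; the gap is 1.1 kcal/mol, and the lower barrier is the 3-chlorophenyl member's.

At B3LYP-D3(BJ)/def2-SVP one finds a barrier of 40.6 kcal/mol for the 3-chlorophenyl member and of 41.5 kcal/mol for the methoxy member, a gap of 0.9 kcal/mol: too close to call.

With the change of level the 3-chlorophenyl member's barrier moves by +0.2 kcal/mol and the methoxy member's by 0.0 kcal/mol; taken as the methoxy member's barrier less the 3-chlorophenyl member's, the gap is +1.1 kcal/mol at B3LYP/def2-SVP and +0.9 kcal/mol at B3LYP-D3(BJ)/def2-SVP, a move of 0.2 kcal/mol.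

Taking the counted pairs of the class together, 160 pairs of 145 reactions, a gap moves by 0.1 kcal/mol in the median where a barrier moves by 0.3 kcal/mol (sizes alone), and by 0.5 kcal/mol or less in eight pairs of ten; of the 48 pairs with a called gap at B3LYP/def2-SVP the order is the same at B3LYP-D3(BJ)/def2-SVP for 39, the other way round for none and too close to call for 9; the class's count takes in this pair too.

When a further pair of the class is taken up, carry the gap over from B3LYP/def2-SVP to B3LYP-D3(BJ)/def2-SVP unchanged and allow 0.5 kcal/mol, which covers eight cases of ten; a barrier by itself moves by 0.3 kcal/mol in the median, at least twice as far as a gap (0.1 kcal/mol); how true either level is lies outside these numbers.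

For this pair the gap's move is 0.2 kcal/mol: within the 0.5 kcal/mol that covers eight cases of ten; the order of the two is called at B3LYP/def2-SVP and too close to call at B3LYP-D3(BJ)/def2-SVP.

How often such an estimate holds was counted on some computed cases of the class; for further cases it may hold less often.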